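Notes on this one, for later. The forecaster saw the drawn structures, the bonds that change, the level and the medium. It saw no number of the calculation: no energy, no length, no charge. Its job was to guess two bond lengths, the position of the transition state and a barrier.

The step as drawn: `COC(=O)C[C:1]#[N+:4][S-:9].C=CC[CH:8]=[CH2:7]>>C=CC[C@@H:8]1[C:1](CC(=O)OC)=[N:4][S:9][CH2:7]1`. The step drawn here, read from left to right, is a 1,3-dipolar cycloaddition of a nitrile sulfide to an alkene. Partner A is `COC(=O)C[C:1]#[N+:4][S-:9]`, which bears C1, N4 and S9, and partner B is `C=CC[CH:8]=[CH2:7]`, which bears C7 and C8.

Read the drawing first. In partner A, C1 carries a methylene that leads to the ester group. N4 stands between C1 and S9, with the formal positive charge on N4 and the formal negative charge on S9. In partner B, C8 carries the allyl group and C7 is the methylene end. The second carbon-carbon double bond of partner B stays as drawn through to the product. C1-C8 and S9-C7 form. C8-C7 drops to a single bond. C1-N4 is drawn triple on the left and double on the right. The product has a five-membered ring.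

Now the reasoning from those structures alone. The forecaster reasoned that large and polarizable sulfur makes bonds over a longer distance, so S9-C7 should be the longer forming bond at the transition state. It expected the allyl group on C8 to stretch C1-C8 somewhat, and C1-C8 should still be the shorter of the pair. The forecaster reasoned that two new bonds would make the step strongly exergonic, and it concluded that the transition state should sit early, with both forming bonds still long. For the barrier, the forecaster reasoned that the free-energy cost from the complex would be the electronic barrier plus some entropy loss on locking the two fragments in place.

Then the calculation. The path has a single stage. How far apart are the reacting atoms at the saddle point? As a ruler for both contacts, take a C1-C8 distance of 1.53 Å at the product end of the path and an S9-C7 distance of 1.84 Å. The new carbon-carbon contact comes in with a C1-C8 distance of 2.28 Å at the transition state. The forecast of 2.25 Å for C1-C8 came out 0.03 Å too short, which counts as a hit. The sulfur contact comes in with an S9-C7 distance of 2.72 Å. The forecast of 2.55 Å for S9-C7 came out 0.17 Å too short.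

Distances alone leave open how much bonding is there. Charges are IAO charges and bond orders are Wiberg bond orders in the IAO basis, at B3LYP-D3(BJ)/def2-SVP. The bond order of C1-C8 at the transition state, 0.27, and that of S9-C7, 0.26, are about the same. The multiple bonds of the two partners show a bond order of 2.18 for C1-N4 at the transition state and a bond order of 1.66 for C8-C7. C1-C8 has made 28% of its change in bond order, and S9-C7 has made 27% of its change in bond order. On average the two forming bonds stand at 27% of their change in bond order. The blind forecast that the transition state would be early holds: this is an early transition state.

Where does the charge sit? The sulfur atom S9 has a charge of -0.11 e on S9 at the reactant end of the path, and then a charge of 0.02 e on S9 at the transition state. The carbon end C1 has a charge of 0.11 e on C1 at the reactant end of the path, and then a charge of 0.10 e on C1 at the transition state. Between the partners the split is a net charge of 0.01 e on partner A at the transition state and a net charge of -0.01 e on partner B at the transition state.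

Energies come last. Barriers are counted from the complex of the two partners; unless something else is named they are given in free energy (low modes after Grimme, 1 M), in the gas phase, at ωB97M-V/def2-TZVP//B3LYP-D3(BJ)/def2-SVP. Over the whole step the calculation has a reaction energy in free energy (low modes after Grimme, 1 M) between the minima at the two ends of the path at ωB97M-V/def2-TZVP//B3LYP-D3(BJ)/def2-SVP in the gas phase that comes to -45.1 kcal/mol.

What does it cost to bend the partners into shape? The electronic distortion energy of partner A at B3LYP-D3(BJ)/def2-SVP in the gas phase, 15.6 kcal/mol, is larger than that of partner B, 6.9 kcal/mol. The 15.6 kcal/mol of electronic energy to distort partner A, the 6.9 kcal/mol of electronic energy to distort partner B and the electronic interaction energy of -19.7 kcal/mol between them add up to the barrier of 2.8 kcal/mol in electronic energy above the separated molecules at B3LYP-D3(BJ)/def2-SVP in the gas phase.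

Last item on the list, the climb. It comes out as a 14.8 kcal/mol barrier in free energy (low modes after Grimme, 1 M) above the complex of the two partners at ωB97M-V/def2-TZVP//B3LYP-D3(BJ)/def2-SVP in the gas phase. The blind forecast of 19.0 kcal/mol for the barrier in free energy (low modes after Grimme, 1 M) above the complex of the two partners at ωB97M-V/def2-TZVP//B3LYP-D3(BJ)/def2-SVP in the gas phase came out 4.2 kcal/mol too high.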